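Let me read the drawing. `c1ccc([C:4]#[N+:1][CH2-:3])cc1.Fc1ccccc1[C:8]#[CH:2]>>Fc1ccccc1[C:8]1=[CH:2][CH2:3][N:1]=[C:4]1c1ccccc1` C4 carries a phenyl ring and sits in a triple bond to N1. N1 bears the formal positive charge. C3 is a methylene end on N1 and bears the formal negative charge. The partner is a terminal alkyne: C2 bears hydrogen, and C8 bears the aryl ring. Two bonds form, C4-C8 and C3-C2. The product `Fc1ccccc1C1=CCN=C1c1ccccc1` holds a five-membered ring.

Now the one change. The group on C8 differs, and nothing else does. One member has the 2-fluorophenyl group there, as drawn above. The other has the pentafluorophenyl group, in the alkyne `[CH:2]#[C:8]c1c(F)c(F)c(F)c(F)c1F`. The varied group stands directly on C8, an atom that gains a bond.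

What would one expect from these structures? The forecaster reasoned that a more electron-poor alkyne should have a lower barrier. Five fluorines should drain the ring and through it the alkyne, and C2 should become more electrophilic toward C3. One ortho fluorine should withdraw only weakly. The forecaster judged that the extra ortho fluorine near C8 would cost little. The forecaster expected the pentafluorophenyl member to have the lower barrier, and it guessed a figure for the gap.

Time for energies. Barriers are counted from the separated molecules; unless something else is named they are given in electronic energy, in the gas phase, at ωB97M-V/def2-TZVP//B3LYP-D3(BJ)/def2-SVP. The blind forecast that the pentafluorophenyl member would have the lower barrier holds: the barrier in electronic energy above the separated molecules at ωB97M-V/def2-TZVP//B3LYP-D3(BJ)/def2-SVP in the gas phase for the 2-fluorophenyl member, 6.2 kcal/mol, is higher than that for the pentafluorophenyl member, 4.1 kcal/mol. Now the size of the gap. The blind forecast of 2.5 kcal/mol for the gap by which the pentafluorophenyl member would lie below the other, both barriers taken in electronic energy above the separated molecules at ωB97M-V/def2-TZVP//B3LYP-D3(BJ)/def2-SVP in the gas phase, came out 0.4 kcal/mol too large, which counts as a hit. I fix the difference before moving on: the barrier in electronic energy above the separated molecules at ωB97M-V/def2-TZVP//B3LYP-D3(BJ)/def2-SVP in the gas phase of the 2-fluorophenyl member lies 2.1 kcal/mol above that of the pentafluorophenyl member.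

I turn to the transition states. For what comes, by bond order is meant the Wiberg bond order in the IAO basis, by charge the IAO charge, at B3LYP-D3(BJ)/def2-SVP. The group stands on C8. The next bond to ask about is C4-C8. C4-C8 at the transition state of the 2-fluorophenyl member, 2.53 Å, is shorter than that bond at the transition state of the pentafluorophenyl member, 2.64 Å. Then the other new bond, C3-C2. C3-C2 at the transition state of the 2-fluorophenyl member, 2.42 Å, is longer than that bond at the transition state of the pentafluorophenyl member, 2.35 Å.

Now each member on its own. C3-C2 at the transition state of the 2-fluorophenyl member, 2.42 Å, is shorter than C4-C8, 2.53 Å. C4-C8 at the transition state of the pentafluorophenyl member, 2.64 Å, is longer than C3-C2, 2.35 Å. Where do these saddle points stand on the path? The transition state is early in both members.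

Charges on the reacting atoms come next, and I look at C2. The charge on C2 at the transition state of the 2-fluorophenyl member, -0.23 e, is more negative than that at the transition state of the pentafluorophenyl member, -0.20 e. The two members are about the same in the charge on C3 and the charge on C8, all at the transition state.

Where does the step end? The reaction energy in electronic energy between the separate, relaxed molecules of the two sides at ωB97M-V/def2-TZVP//B3LYP-D3(BJ)/def2-SVP in the gas phase for the 2-fluorophenyl member, -95.8 kcal/mol, is higher than that for the pentafluorophenyl member, -97.2 kcal/mol.

I take one more comparison of barriers. The barrier in electronic energy above the separated molecules at B3LYP-D3(BJ)/def2-SVP in the gas phase for the pentafluorophenyl member, -2.1 kcal/mol, is lower than that for the 2-fluorophenyl member, 1.6 kcal/mol.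

Does the C4-C8 distance at the transition state go along with the barrier here?

In this pair the lower barrier in electronic energy above the separated molecules at ωB97M-V/def2-TZVP//B3LYP-D3(BJ)/def2-SVP in the gas phase goes with the longer C4-C8 distance at the transition state.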